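I look at the drawing first: `CO[C:2]1(OC)[N:4]=[N:8][C@:5](c2ncco2)([c:9]2ncco2)[O:6]1>>CO[C:2](OC)=[O+:6][C-:5](c1ncco1)[c:9]1ncco1.[N:4]#[N:8]`. As drawn, from left to right, this step is a loss of dinitrogen from a 2,5-dihydro-1,3,4-oxadiazole to a short-lived carbonyl ylide.

The forecaster thought first of what the two ring carbons carry. I check that on the labels. C2 sits between N4 and O6 and bears two methoxy groups. C5 sits between N8 and O6 and bears two oxazolyl rings, one of them joined through C9. N4 and N8 are doubly bonded to each other. The ring of `CO[C:2]1(OC)[N:4]=[N:8][C:5](c2ncco2)([c:9]2ncco2)[O:6]1` has five atoms. The bonds that break are C2-N4 and N8-C5. That frees `N#N` and leaves `CO[C:2](OC)=[O+:6][C-:5](c1ncco1)[c:9]1ncco1`, with O6 between C2 and C5.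

Now the forecaster's line, one link at a time. The forecaster reasoned that the oxygen lone pairs of the methoxy groups would share the positive character developing at C2. It reasoned that the oxazolyl rings would accept negative charge at C5. The forecaster judged the help at C2 to be the stronger and the more immediate of the two. The forecaster expected C2-N4 to be clearly the longer bond at the transition state, with N8-C5 the shorter one. The forecaster argued that the substituents on both carbons would lower the cost of making the ylide. It expected the barrier to be reduced by that push-pull substitution.

One more item remains, the place of the saddle point between ring and fragments. The forecaster expected a central transition state, roughly midway between the two. It reasoned that the ylide would not be strongly downhill electronically. It reasoned that both bonds would already have to be well stretched for N4-N8 to tighten.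

I leave the forecast there and turn to the calculation. I want the saddle point itself. The optimised structure has a single imaginary frequency of 284i cm-1. The path has a single stage. I look at the motion in that mode. C2-N4 makes up 67% of the stretching of the two breaking bonds in the imaginary mode, and N8-C5 makes up 33% of the stretching of the two breaking bonds in the imaginary mode.

I commit to one bond at a time. The ring starts with C2-N4 at 1.52 Å at the reactant end of the path, and the saddle point has C2-N4 at 1.83 Å at the transition state. The forecast of 2.30 Å for C2-N4 is 0.47 Å longer than the calculated value.

On to the second breaking bond. The ring starts with N8-C5 at 1.55 Å at the reactant end of the path, and the saddle point has N8-C5 at 2.10 Å at the transition state. The forecast of 2.00 Å for N8-C5 is 0.10 Å shorter than the calculated value and counts as a hit. I set the two side by side. C2-N4 at the transition state, 1.83 Å, is shorter than N8-C5, 2.10 Å. The forecast that C2-N4 would be clearly the longer bond does not hold.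

Distances alone leave me short of a full account, so I add bond orders. Bond orders are Wiberg bond orders in the IAO basis and charges are IAO charges, at B3LYP-D3(BJ)/def2-SVP. The saddle point carries C2-N4 with a bond order of 0.47 at the transition state and N8-C5 with a bond order of 0.38. Between the departing nitrogens I read N4-N8 with a bond order of 2.43. Around the remaining atoms I find C2-O6 with a bond order of 1.03 and C5-C9 with a bond order of 1.07.

How far have the two breaking bonds come? C2-N4 has made 46% of its change in bond order, and N8-C5 has made 57% of its change in bond order. I write down the mean as well. The two breaking bonds have made 51% of their change in bond order on average.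

That brings me to the place of the saddle point on the path. The blind forecast that the transition state would be central holds: the saddle point is central.

The last question is the energy. What follows is free energy (low modes after Grimme, 1 M) at ωB97M-V/def2-TZVP on geometries from B3LYP-D3(BJ)/def2-SVP in the gas phase wherever nothing else is named, with each barrier counted from the reactant at its lowest located minimum. I settle the two ends of the step with a reaction energy of -13.4 kcal/mol in free energy (low modes after Grimme, 1 M) between the separate, relaxed molecules of the two sides at ωB97M-V/def2-TZVP//B3LYP-D3(BJ)/def2-SVP in the gas phase. Now the climb. The ring faces a barrier of 18.3 kcal/mol in free energy (low modes after Grimme, 1 M) above the reactant at its lowest located minimum at ωB97M-V/def2-TZVP//B3LYP-D3(BJ)/def2-SVP in the gas phase. The blind forecast of 27.0 kcal/mol for the barrier in free energy (low modes after Grimme, 1 M) above the reactant at its lowest located minimum at ωB97M-V/def2-TZVP//B3LYP-D3(BJ)/def2-SVP in the gas phase lies 8.7 kcal/mol over the calculated value.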